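The drawing shows where the groups sit before anything else does: `CS(=O)(=O)[C:4]([CH:7]=[CH2:8])=[CH2:3].CN(C)C(=O)[C:1]#[CH:9]>>CN(C)C(=O)[C:1]1=[CH:9][CH2:3][C:4](S(C)(=O)=O)=[CH:7][CH2:8]1`. In the sulfone `[CH2:8]=[CH:7][C:4](=[CH2:3])S(C)(=O)=O`, the methylsulfonyl group sits on C4, beside the methylene end C3. C4 also carries C7, and C7 ends in the second methylene carbon, C8. In the alkyne `[CH:9]#[C:1]C(=O)N(C)C`, the dimethylamide group sits on C1, and C9 carries a hydrogen. Two bonds form, C8-C1 and C3-C9. C7-C4 rises to a double bond, while C8-C7 and C4-C3 each drop to a single bond. The ring of the product `CN(C)C(=O)[C:1]1=[CH:9][CH2:3][C:4](S(C)(=O)=O)=[CH:7][CH2:8]1` holds six carbons, C1, C9, C3, C4, C7 and C8, with the sulfone on C4 and the amide on C1.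

As drawn, from left to right, this step is a Diels-Alder reaction with an alkyne as the dienophile. Turning an acyl group about its bond to the alkyne carbon can give more than one saddle point, and only one of them is given here, so its barrier is not shown to be the lowest; a check of eight reactions of amide, aldehyde, trifluoromethyl ketone and diester alkynes (b3lyp-d3bj with def2-svp, up to five starts each) found two to four, the two lowest about the same in height on six, close on two.

The forecaster reasoned that the sulfonyl group would leave the diene poor in electrons. It reasoned that a tertiary amide would activate the alkyne moderately. The forecaster concluded that the orbital match would be poor and that this would push the barrier up. The forecaster mistakenly thought that an alkyne should release less energy than an alkene, though in a Diels-Alder reaction an alkyne generally releases more. It reasoned that turning the triple bond into two new single bonds and a ring double bond should still be strongly downhill.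

The practical question is how high the saddle point stands. Energies are given in electronic energy at ωB97M-V/def2-TZVP//B3LYP-D3(BJ)/def2-SVP in the gas phase and a barrier is counted from the separated molecules, unless something else is named. The calculation finds a 14.4 kcal/mol barrier at ωB97M-V/def2-TZVP//B3LYP-D3(BJ)/def2-SVP in the gas phase, in electronic energy, above the separated molecules. On that height, the blind forecast of 24.0 kcal/mol for the barrier in electronic energy above the separated molecules at ωB97M-V/def2-TZVP//B3LYP-D3(BJ)/def2-SVP in the gas phase turned out 9.6 kcal/mol too high.

One saddle point can be quoted in several ways, so I go through them in turn. Zero-point energy is the vibrational energy that a molecule keeps even at absolute zero. With that term included, the figure is a 15.3 kcal/mol barrier at ωB97M-V/def2-TZVP//B3LYP-D3(BJ)/def2-SVP in the gas phase, in electronic energy with zero-point energy, above the separated molecules. Enthalpy comes next, with a 14.9 kcal/mol barrier at ωB97M-V/def2-TZVP//B3LYP-D3(BJ)/def2-SVP in the gas phase, in enthalpy, above the separated molecules. Free energy brings a 27.7 kcal/mol barrier at ωB97M-V/def2-TZVP//B3LYP-D3(BJ)/def2-SVP in the gas phase, in free energy (harmonic, 1 atm), above the separated molecules. A change of standard state gives a 25.8 kcal/mol barrier at ωB97M-V/def2-TZVP//B3LYP-D3(BJ)/def2-SVP in the gas phase, in free energy (harmonic, 1 M), above the separated molecules. A separate treatment of the low modes gives a 29.2 kcal/mol barrier at ωB97M-V/def2-TZVP//B3LYP-D3(BJ)/def2-SVP in the gas phase, in free energy (low modes after Grimme, 1 atm), above the separated molecules. Keeping that treatment and changing the standard state gives a 27.3 kcal/mol barrier at ωB97M-V/def2-TZVP//B3LYP-D3(BJ)/def2-SVP in the gas phase, in free energy (low modes after Grimme, 1 M), above the separated molecules.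

Now keep the geometries and change the method of the energy calculation. With the saddle point and the minima on both sides kept as optimised at B3LYP-D3(BJ)/def2-SVP, the barrier in electronic energy above the separated molecules in the gas phase comes to 8.2 kcal/mol at B3LYP-D3(BJ)/def2-SVP, 11.5 kcal/mol at B3LYP-D3(BJ)/def2-TZVP, 6.6 kcal/mol at PBE0-D3(BJ)/def2-SVP, 12.5 kcal/mol at ωB97X-D/def2-SVP and 14.4 kcal/mol at ωB97M-V/def2-TZVP. On the basis set, with B3LYP-D3(BJ)/def2-SVP as the reference, B3LYP-D3(BJ)/def2-TZVP//B3LYP-D3(BJ)/def2-SVP gives a barrier, counted from the separated molecules, that is 3.3 kcal/mol higher, in electronic energy in the gas phase. On the functional, with B3LYP-D3(BJ)/def2-SVP as the reference, PBE0-D3(BJ)/def2-SVP//B3LYP-D3(BJ)/def2-SVP gives a barrier, counted from the separated molecules, that is 1.6 kcal/mol lower, in electronic energy in the gas phase. A third comparison of this kind stands beside it: with B3LYP-D3(BJ)/def2-SVP as the reference, ωB97X-D/def2-SVP//B3LYP-D3(BJ)/def2-SVP gives a barrier, counted from the separated molecules, that is 4.3 kcal/mol higher, in electronic energy in the gas phase.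

Solvent comes at the end of the survey. At B3LYP-D3(BJ)/def2-SVP, in electronic energy, a conductor-like polarizable continuum model of acetonitrile in place of the gas phase raises the barrier, counted from the separated molecules, by 1.6 kcal/mol. Likewise, at B3LYP-D3(BJ)/def2-SVP, in electronic energy, the SMD (solvation model based on density) continuum model of acetonitrile in place of the gas phase raises the barrier, counted from the separated molecules, by 1.1 kcal/mol. For the other solvent, at B3LYP-D3(BJ)/def2-SVP, in electronic energy, a conductor-like polarizable continuum model of toluene in place of the gas phase moves the barrier, counted from the separated molecules, by 0.8 kcal/mol: the two values count as about the same. With its second model, at B3LYP-D3(BJ)/def2-SVP, in electronic energy, the SMD (solvation model based on density) continuum model of toluene in place of the gas phase moves the barrier, counted from the separated molecules, by 0.5 kcal/mol: the two values count as about the same.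

That leaves where the step leads. The path ends with a -59.9 kcal/mol reaction energy at B3LYP-D3(BJ)/def2-SVP in the gas phase, in electronic energy, between the minima at the two ends of the path. The step shows a -61.1 kcal/mol reaction energy at ωB97M-V/def2-TZVP//B3LYP-D3(BJ)/def2-SVP in the gas phase, in electronic energy, between the minima at the two ends of the path. The calculation also finds a -68.8 kcal/mol reaction energy at ωB97M-V/def2-TZVP//B3LYP-D3(BJ)/def2-SVP in the gas phase, in electronic energy, between the separate, relaxed molecules of the two sides. The blind forecast of -45.0 kcal/mol for the reaction energy in electronic energy between the separate, relaxed molecules of the two sides at ωB97M-V/def2-TZVP//B3LYP-D3(BJ)/def2-SVP in the gas phase turned out 23.8 kcal/mol too high.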